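`CC(=O)[N-:1]/[N+:5](C)=[N:3]/C1CC1.Cl[C:6]#[CH:7]`

A: When this nitrogen chain meets the alkyne, which bonds change, and how high is the barrier?

B: Let us take it slowly and begin with what the drawing tells us. The chain has three nitrogens. N1, at one end, carries the acetyl group and the formal negative charge. N5, in the middle, carries the methyl group and the formal positive charge. N3, at the other end, carries the cyclopropyl group and is drawn with a double bond to N5. On the alkyne, C6 carries the chlorine and C7 carries the hydrogen. The whole step, with its labels, is `CC(=O)[N-:1]/[N+:5](C)=[N:3]/C1CC1.Cl[C:6]#[CH:7]>>CC(=O)[N:1]1[N:5](C)[N:3](C2CC2)[C:6](Cl)=[CH:7]1`. The step drawn here, read from left to right, is a 1,3-dipolar cycloaddition of an azimine to an alkyne.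

Now compare the two sides of the drawing. Two bonds form, N3-C6 and N1-C7. N3 joins the carbon with the chlorine, and N1 joins the carbon with the hydrogen. The product holds a five-membered ring. Three of its atoms are the nitrogens of the chain, and two are the alkyne carbons. N3-N5 drops to a single bond. C6-C7 is drawn triple in the alkyne and double in the ring. The acetyl, methyl and cyclopropyl groups stay on their nitrogens, and the formal charges are gone from the product as drawn.

For heights and distances we need the calculation. What follows is electronic energy at B3LYP-D3(BJ)/def2-SVP in the gas phase wherever nothing else is named, with each barrier counted from the complex of the two partners. The bond orders are of Wiberg's kind, in the IAO basis. Look at the atom pairs N3-C6 and N1-C7 on the path. 24% into the stretch of the path in which the bonds change, the electronic energy at B3LYP-D3(BJ)/def2-SVP in the gas phase stands at 14.5 kcal/mol above the complex of the two partners; N3-C6 is 2.41 Å long (bond order 0.16), N1-C7 is 2.25 Å long (0.19).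

Where does the transition state lie? The transition state comes at 37% of the stretch of the path in which the bonds change. How far have the forming bonds come there? The two forming bonds have made 27% of their change in bond order at the transition state, on average: by that measure (under 40% early, over 60% late) it is early; where it lies on the way, in per cent of the stretch, is another measure. How high is the barrier? The calculation gives a barrier in electronic energy above the complex of the two partners at B3LYP-D3(BJ)/def2-SVP in the gas phase that comes to 15.7 kcal/mol. Beside it stands a barrier in electronic energy above the complex of the two partners at ωB97M-V/def2-TZVP//B3LYP-D3(BJ)/def2-SVP in the gas phase that comes to 19.8 kcal/mol. Along the path the bonds change in one stage.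

What do N3-C6 and N1-C7 look like on the far side of the transition state? 98% into the stretch of the path in which the bonds change, the electronic energy at B3LYP-D3(BJ)/def2-SVP in the gas phase stands at 37.1 kcal/mol below the complex of the two partners; N3-C6 is 1.53 Å long (bond order 0.99), N1-C7 is 1.51 Å long (1.00). At 98% of that stretch the path is not yet at its end: the energy there lies 15.6 kcal/mol above the minimum at the product end of the path. Over the whole path there is a reaction energy in electronic energy between the minima at the two ends of the path at B3LYP-D3(BJ)/def2-SVP in the gas phase that comes to -52.7 kcal/mol.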